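`C/[N+:9]([O-:4])=[CH:6]/C1CC1.CS[C:3]#[C:8]C`

Two bonds have to be made, C6-C8 and O4-C3, and the drawing marks none as broken outright. Take nothing beyond that on trust, and read the structures one atom at a time. The step as drawn is `C/[N+:9]([O-:4])=[CH:6]/C1CC1.CS[C:3]#[C:8]C>>CS[C:3]1=[C:8](C)[C@@H:6](C2CC2)[N:9](C)[O:4]1`. The step drawn here, read from left to right, is a 1,3-dipolar cycloaddition of a nitrone to an alkyne.

In the nitrone, C6 carries a hydrogen and the cyclopropyl ring and is doubly bonded to N9. N9 carries a methyl group and O4, with a formal plus charge on N9 and a formal minus charge on O4. In the alkyne, C3 carries the sulfur atom with its methyl group, C8 carries a methyl group of its own, and C3 and C8 are joined by a triple bond. What the drawing asks of these atoms can be checked bond by bond. C6 must join C8 and O4 must join C3, so a ring of five atoms closes through N9, O4, C3, C8 and C6. C6-N9 drops to a single bond. C8-C3 stands as a double bond on the right-hand side of the drawing, with C3 keeping its sulfur and C8 its methyl group. N9 and O4 are joined by a single bond on both sides.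

That much is bookkeeping from the drawing. Any number beyond it needs its terms named: the level here is B3LYP-D3(BJ)/def2-SVP in the gas phase and the kind of energy electronic energy, save where another is named; a barrier is measured from the complex of the two partners. Bond orders are Wiberg bond orders in the IAO basis. The path has a single stage.

Where, then, does the transition state lie? The transition state is reached at 36% of the stretch of the path in which the bonds change. And how far have the bond changes come at that place? Judged by how far the bond changes have come at the transition state, 30% on average (under 40% early, over 60% late), the transition state is early; the per cent of the stretch says where it lies on the way, which is another measure. How high is the climb to it? The calculation puts it at a barrier of 19.2 kcal/mol at B3LYP-D3(BJ)/def2-SVP in the gas phase, in electronic energy, above the complex of the two partners, beside a barrier of 22.1 kcal/mol at ωB97M-V/def2-TZVP//B3LYP-D3(BJ)/def2-SVP in the gas phase, in electronic energy, above the complex of the two partners.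

A height alone names no atom. At the transition state, what separates C6 from C8, and O4 from C3? 36% of the way along the stretch of the path in which the bonds change the electronic energy at B3LYP-D3(BJ)/def2-SVP in the gas phase lies 19.2 kcal/mol above the complex of the two partners; C6-C8 measures 2.14 Å (bond order 0.35), O4-C3 measures 2.30 Å (0.25).

Do C6-C8 and O4-C3 change in one movement, or one bond after the other? Along the path C6-C8 changes before O4-C3. At which place on the path does each bond reach the middle of its change? C6-C8 reaches half of its change at 44% of the stretch of the path in which the bonds change, and O4-C3 reaches half of its change at 61% of that stretch.

And how do C6-C8 and O4-C3 stand further along, with the saddle behind them? 76% of the way along the stretch of the path in which the bonds change the electronic energy at B3LYP-D3(BJ)/def2-SVP in the gas phase lies 3.9 kcal/mol below the complex of the two partners; C6-C8 measures 1.60 Å (bond order 0.89), O4-C3 measures 1.85 Å (0.67). The path goes on beyond the point at 76% of that stretch: the energy there is still 32.7 kcal/mol above the minimum at the product end of the path. The calculation assigns the whole step a -36.6 kcal/mol reaction energy at B3LYP-D3(BJ)/def2-SVP in the gas phase, in electronic energy, between the minima at the two ends of the path.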